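A: In `C=[C:5]([NH:9]C)[CH:3](N)[N:6]=[CH2:2]>>C=[C:5]=[N:9]C.N/[CH:3]=[N:6]\[CH3:2]` the bonds to be made and broken are these: C2-H9 forms, while H9-N9 and C3-C5 break.

B: That makes one new bond and two lost. What happens among the other reacting atoms?

A: N9-C5 rises to a double bond, C3-N6 rises to a double bond, and C2-N6 drops to a single bond. H9 passes from N9 to C2.

B: So the fragment with N9 and C5 leaves as `C=[C:5]=[N:9]C`, and the fragment with C3, N6 and C2 leaves as `C/N=C\N`, now carrying H9. What does the saddle point look like?

A: At the saddle point the reacting atoms form a ring of six atoms: C2, H9, N9, C5, C3 and N6. That saddle point and the minima on both sides were optimised at B3LYP-D3(BJ)/def2-SVP. Every other level here is a single point on those geometries.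

B: Then the open questions concern the levels. How far does the barrier differ from level to level, and in which direction does each shift go? What happens to the reaction energy?

A: We need the convention before any energy. What follows is electronic energy at B3LYP-D3(BJ)/def2-SVP in the gas phase wherever nothing else is named, with each barrier counted from the minimum at the reactant end of the path.

B: Begin with the other level on the same basis set as the geometry's own level.

A: In the calculation, going from B3LYP-D3(BJ)/def2-SVP to B3LYP/def2-SVP//B3LYP-D3(BJ)/def2-SVP, in electronic energy in the gas phase, moves the barrier, counted from the minimum at the reactant end of the path, by 0.8 kcal/mol, which counts as about the same.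

B: Now the two levels that share the other basis set, taken one at a time.

A: As computed, going from B3LYP-D3(BJ)/def2-SVP to M06-2X/def2-TZVP//B3LYP-D3(BJ)/def2-SVP, in electronic energy in the gas phase, raises the barrier, counted from the minimum at the reactant end of the path, by 5.4 kcal/mol.

B: And the remaining level?

A: Here the calculation says that going from B3LYP-D3(BJ)/def2-SVP to ωB97M-V/def2-TZVP//B3LYP-D3(BJ)/def2-SVP, in electronic energy in the gas phase, raises the barrier, counted from the minimum at the reactant end of the path, by 7.3 kcal/mol.

B: Those are the shifts. What are the barriers themselves, in the same order of levels, with the geometry's own level at the head?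

A: As the calculation stands, on the geometries optimised at B3LYP-D3(BJ)/def2-SVP, the saddle point's and those of the minima on both sides, the barrier in electronic energy above the minimum at the reactant end of the path in the gas phase comes to 56.3 kcal/mol at B3LYP-D3(BJ)/def2-SVP, 57.1 kcal/mol at B3LYP/def2-SVP, 61.7 kcal/mol at M06-2X/def2-TZVP and 63.6 kcal/mol at ωB97M-V/def2-TZVP.

B: That leaves the two ends of the path. What separates the minima there, level by level?

A: The calculation has a reaction energy of 13.4 kcal/mol in electronic energy between the minima at the two ends of the path at B3LYP-D3(BJ)/def2-SVP in the gas phase. Next comes a reaction energy of 11.8 kcal/mol in electronic energy between the minima at the two ends of the path at B3LYP/def2-SVP//B3LYP-D3(BJ)/def2-SVP in the gas phase.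

B: And on the other basis set?

A: One of the two entries is a reaction energy of 13.6 kcal/mol in electronic energy between the minima at the two ends of the path at M06-2X/def2-TZVP//B3LYP-D3(BJ)/def2-SVP in the gas phase. The other entry is a reaction energy of 14.7 kcal/mol in electronic energy between the minima at the two ends of the path at ωB97M-V/def2-TZVP//B3LYP-D3(BJ)/def2-SVP in the gas phase.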